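Two bonds to keep track of in `c1(C(NC[C@H]2CCC[N:4]2CCC)=O)ccc(F)cc1.C[CH2:2][Br:9]>>CCC[N@@+:4]1([CH2:2]C)CCC[C@@H]1CNC(=O)c1ccc(F)cc1.[Br-:9]`: N4-C2 forms and C2-Br9 breaks. The drawing shows an SN2 attack on an alkyl halide by a tertiary amine. On the left, N4 is a ring nitrogen bearing a propyl group, and C2 is the methylene carbon of the bromoethane, bonded to Br9. On the right, N4 carries an ethyl group as well, with a formal positive charge, and Br9 stands alone as bromide. The amide and the fluorinated benzene ring are drawn the same on both sides.

One saddle point sits between those two pictures, and I want to pin down what "the barrier" of it means. How high is it? Which kind of energy is being quoted? And from which zero?

Convention to remember: the zero is the isolated molecules, in gas-phase electronic energy, if nothing else is said. OrbMol v2 (a neural network potential) provided the coordinates and energies. With that, the saddle point stands at a barrier that comes to 20.4 kcal/mol above the separated molecules, in electronic energy. The path began from a single initial conformer.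

The next kind of energy to note is free energy, with low modes treated after Grimme. In that treatment each vibration's entropy lies between that of a harmonic oscillator and that of a free rotor, and the softer the vibration, the closer to the rotor, while zero-point energy and enthalpy stay harmonic. On the scale of free energy (low modes treated after Grimme, 1 atm and 298 K), the barrier from the isolated molecules lies 14.8 kcal/mol higher than in electronic energy. Written out, the same saddle point has a barrier that comes to 35.2 kcal/mol above the separated molecules, in free energy.

Last question: from where is the barrier counted? Two partners give two possible zeros. Taking the second one, the saddle point has a barrier that comes to 28.7 kcal/mol above the two partners' complex, in electronic energy. Counting from the complex of the two partners instead of the separated molecules adds 8.3 kcal/mol to the electronic barrier. In free energy the same zero gives a barrier that comes to 30.6 kcal/mol above the two partners' complex, in free energy. The potential mimics ωB97M-V with def2-TZVPD.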